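`C[S@@:2](=[O:8])[C:6](C)(CCC(=O)C(F)(F)F)[CH3:1]`

Read the starting sulfoxide from the sulfur outward. S2 carries a methyl group and the oxygen O8, and its remaining bond runs to C6. C6 has no hydrogen of its own: it holds S2, an unlabelled methyl group, C1 and a chain. C1 is a second methyl group on C6, and H1 is one of its three hydrogens. The chain runs through two methylene groups to a ketone that bears a trifluoromethyl group. The ketone and the trifluoromethyl group carry no labels in the drawing, and no bond there changes in the step.

The reaction as drawn is `C[S@@:2](=[O:8])[C:6](C)(CCC(=O)C(F)(F)F)[CH3:1]>>C[S:2][OH:8].C[C:6](CCC(=O)C(F)(F)F)=[CH2:1]`. The step drawn here, read from left to right, is a sulfoxide syn elimination.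

On the drawing, H1 moves from C1 to O8. H1-O8 is the new bond, H1-C1 breaks and C6-S2 breaks. C1-C6 rises to a double bond, which gives the alkene on the right, S2-O8 drops to a single bond, and the sulfur leaves with its methyl group and with O8, which now carries the former H1.

Now for the path. What follows is electronic energy at B3LYP-D3(BJ)/def2-SVP in the gas phase, with each barrier counted from the minimum at the reactant end of the path, wherever nothing else is named. The bond orders are of Wiberg's kind, in the IAO basis.

The atoms to watch are H1, O8, C1, C6 and S2. The point at 2% of the stretch of the path in which the bonds change has an electronic energy at B3LYP-D3(BJ)/def2-SVP in the gas phase of 5.8 kcal/mol above the minimum at the reactant end of the path, with 2.02 Å for H1-O8 (bond order 0.05), 1.11 Å for H1-C1 (0.90), 2.03 Å for C6-S2 (0.73).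

Where does the transition state lie? 59% of the stretch of the path in which the bonds change lies before the transition state.

How high does it stand? For this transition state the calculation gives a 22.3 kcal/mol barrier at B3LYP-D3(BJ)/def2-SVP in the gas phase, in electronic energy, above the minimum at the reactant end of the path. Next to it stands the computed a 34.6 kcal/mol barrier at ωB97M-V/def2-TZVP//B3LYP-D3(BJ)/def2-SVP in the gas phase, in electronic energy, above the minimum at the reactant end of the path.

How far have the forming and breaking bonds come at that point? At the transition state the three forming and breaking bonds stand, on average, at 51% of their change in bond order; under 40% counts as early and over 60% as late, so it is central; the per cent of the stretch measures something else, the place on the way.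

Do H1-C1 and H1-O8, the two bonds to the moving hydrogen, change together or one after the other? Along the path H1-C1 and H1-O8 change together.

Which of these two has come further at the transition state? H1-C1 and H1-O8 are about equally far along at the transition state.

And where on the path does C6-S2, the bond between carbon and sulfur, reach the middle of its change? C6-S2 reaches half of its change at 56% of the stretch of the path in which the bonds change.

Along the path the bonds change in one stage.

The bond to look at now is H1-O8, with C6-S2 beside it. The point at 100% of the stretch of the path in which the bonds change has an electronic energy at B3LYP-D3(BJ)/def2-SVP in the gas phase of 7.9 kcal/mol above the minimum at the reactant end of the path, with 0.99 Å for H1-O8 (bond order 0.78), 1.88 Å for H1-C1 (0.08), 2.84 Å for C6-S2 (0.06).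

At 100% of that stretch the path is not yet at its end: the energy there lies 5.3 kcal/mol above the minimum at the product end of the path. The step as a whole has a reaction energy of 2.6 kcal/mol at B3LYP-D3(BJ)/def2-SVP in the gas phase, in electronic energy, between the minima at the two ends of the path. A basis as small as def2-SVP describes oxidised sulfur poorly. B3LYP-D3(BJ)/def2-SVP puts this step's reaction energy too low: on the same geometries ωB97M-V/def2-TZVP gives +11.4 kcal/mol.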